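Here is the problem as it is set. Take the rearrangement `C[C-:7]=[N+:5]=[CH:9][N:6](O)[CH3:4]>>C[C:7](=[N:5]/[CH:9]=[N:6]/O)[CH3:4]`, in which a methyl group changes its place within one molecule. How high is the barrier, and how long are the forming and the breaking bond at the saddle point? For the convention, the level is B3LYP-D3/TZVP in the gas phase and the energies are given in electronic energy, unless something else is named; a barrier is counted from the reactant as the data set optimised it on its own. The energies are the RGD1 data set's own, at B3LYP-D3/TZVP; the set assigned the saddle point to this reaction with a trained classifier and reports no path followed from it at a DFT level; bond orders and charges are ours, at B3LYP-D3(BJ)/def2-SVP on the data set's geometries.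

Now look at the structures with me. In the reactant, C7 carries a formal negative charge and N5 a formal positive one. The chain runs from C7 through N5 and C9 to N6, and N6 bears a hydroxyl group and the methyl carbon C4. In the product both formal charges are gone, C7 holds two methyl groups, and N6 keeps only the hydroxyl group beside C9. Which bonds must change? C4-N6 breaks and C4-C7 forms. Count the atoms involved: C4, N6, C9, N5 and C7, so the reacting atoms make a ring of five at the saddle point.

What would you guess with no computer at hand? A forecaster who saw only the structures expected the loss of the formal charges to make the product the more stable side. The forecaster pictured a methyl carbon held by partial bonds on both sides, and it thought that such an arrangement should be demanding. The forecaster argued that the nitrogen giving up the methyl group carries no positive charge, so it expected the nitrogen-methyl bond to resist breaking. The forecaster held that the hydroxyl group would help hardly at all. It reasoned that spreading of the negative charge along the chain should blunt the pull of the receiving carbon. Weighing the energy release against these difficulties, the forecaster guessed its barrier. For the geometry, the forecaster expected the forming bond to be the longer of the two, since it reasoned that bonds between two carbons are longer than bonds between carbon and nitrogen.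

Now the energies. For the step as a whole the calculation gives a reaction energy of -45.8 kcal/mol in electronic energy at B3LYP-D3/TZVP in the gas phase (between the molecules of the two sides, each as the data set optimised it on its own). And the climb? The calculation gives a barrier of 45.9 kcal/mol in electronic energy at B3LYP-D3/TZVP in the gas phase (above the reactant as the data set optimised it on its own). On that height, the blind forecast of 36.0 kcal/mol for the barrier in electronic energy at B3LYP-D3/TZVP in the gas phase (above the reactant as the data set optimised it on its own) came out 9.9 kcal/mol too low. For the way back the calculation gives a reverse barrier of 91.6 kcal/mol in electronic energy at B3LYP-D3/TZVP in the gas phase (above the product as the data set optimised it on its own).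

Where does the methyl carbon sit at the saddle point? The calculated geometry has C4-C7 at 2.49 Å and C4-N6 at 2.05 Å at the transition state. On the new bond, the forecast of 2.25 Å for C4-C7 came out 0.24 Å too short. On the old bond, the forecast of 2.05 Å for C4-N6 came out exactly right, which counts as a hit.

How much bonding does C4 keep on each side? A word on terms: by bond order is meant the Wiberg bond order in the IAO basis, by charge the IAO charge, at B3LYP-D3(BJ)/def2-SVP on the data set's geometries. The calculation gives C4-C7 with a bond order of 0.37 at the transition state and C4-N6 with a bond order of 0.50. On each bond's share of its change: C4-C7 has made 36% of its change in bond order, and C4-N6 has made 51% of its change in bond order. And the chain between the two ends of the transfer? There the calculation gives C9-N6 with a bond order of 1.39 and C9-N5 with a bond order of 1.38.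

In short: a barrier of 45.9 kcal/mol in electronic energy at B3LYP-D3/TZVP in the gas phase (above the reactant as the data set optimised it on its own); C4-C7 at 2.49 Å and C4-N6 at 2.05 Å at the transition state.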